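Student: Here is my step, `C[C:3]#[N+:8][CH-:9]/[CH:5]=[C:1](/CC#N)[CH3:4]>>C/[CH:3]=[N:8]/[CH:9]=[CH:5]\[C:1](CC#N)=[CH2:4]`: what happens in it, and how hard is it?

Tutor: Begin with the bonds that have to be made and broken: H4-C3 forms and H4-C4 breaks. As drawn, from left to right, this step is a [1,6] shift of hydrogen from a methyl group, cis to the dipole on the far carbon of the vinyl group, to the nitrile carbon of a C-vinyl nitrile ylide, giving a 2-azatriene.

Now read the atoms along the chain. H4 starts on C4, the methyl carbon attached to C1. C1 also carries a methylene that bears the cyano group, and it is double-bonded to C5. C5 is joined to C9, C9 to N8, and N8 to C3, which holds the other methyl group. Moving H4 from C4 to C3 rearranges the drawn bonds in between: C4-C1 rises to a double bond, C5-C9 rises to a double bond, C1-C5 drops to a single bond, and C3-N8 drops from a triple to a double bond.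

So some questions are open. How far has the hydrogen travelled at the transition state, and has one of its two bonds gone further than the other? Does its charge change on the way?

By bond order is meant the Wiberg bond order in the IAO basis, by charge the IAO charge, at B3LYP-D3(BJ)/def2-SVP. The hydrogen is in transit in the optimised structure, with lengths of 1.43 Å for H4-C3 and 1.30 Å for H4-C4 at the transition state. Its two bonds stand at an H4-C3 bond order of 0.38 and an H4-C4 bond order of 0.54. How far is that on the way to the product? H4-C3 has covered 41% of the way to its product bond order, and H4-C4 has covered 43% of the way to its product bond order. At the transition state, H4-C4 and H4-C3 are about equally far along. Where does that place the structure between reactant and product? This is a central transition state, and the path has a single stage.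

The chain takes part as well, with a C4-C1 bond order of 1.25 at the transition state and a C1-C5 bond order of 1.51. And the charge on the travelling atom? The calculation has 0.14 e on H4 at the reactant end of the path, and 0.13 e on H4 at the transition state.

That leaves your second question: how high is the climb, and where does the step end? What follows is electronic energy with zero-point energy at PBE0-D3(BJ)/def2-SVP on geometries from B3LYP-D3(BJ)/def2-SVP in the gas phase, with each barrier counted from the reactant at its lowest located minimum, wherever nothing else is named. The calculation gives a 9.3 kcal/mol barrier at PBE0-D3(BJ)/def2-SVP//B3LYP-D3(BJ)/def2-SVP in the gas phase, in electronic energy with zero-point energy, above the reactant at its lowest located minimum. The path ends with a reaction energy of -22.0 kcal/mol at PBE0-D3(BJ)/def2-SVP//B3LYP-D3(BJ)/def2-SVP in the gas phase, in electronic energy with zero-point energy, between the reactant and the product, each at its lowest located minimum.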